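How does the open chain on the left of this reaction become a ring, and how high is the climb on the way?

That is worth working through slowly, and the place to start is the drawing itself: `C/[C:1]([N:8]=[N+:5]=[N-:3])=[N:7]\c1ccc(-c2ccccn2)cc1>>C[c:1]1[n:8][n:5][n:3][n:7]1-c1ccc(-c2ccccn2)cc1`. As drawn, from left to right, this step is an azide-tetrazole ring closure.

We begin at the reactant end of the path, with the structure as drawn. Take the carbon C1 as the centre of the left-hand side. It carries the methyl group and has two nitrogen neighbours: N7, joined to it by a double bond, and N8, joined to it by a single bond. N7 also carries the benzene ring, and that ring in turn bears a pyridine ring. From C1 runs a chain of three nitrogens, N8, N5 and N3, linked by double bonds as drawn, with a formal positive charge on N5 and a formal negative charge on N3. N3 is the end of the chain, and on the left-hand side N3 and N7 share no bond.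

Now the right-hand side. The product holds a ring of five atoms, one carbon and four nitrogens, with the methyl group on its carbon and the benzene ring on one of its nitrogens. Going round by labels, the ring runs C1, N8, N5, N3, N7 and back to C1. One new bond is needed for that: N7-N3 forms and closes the ring. C1-N8, N7-C1, N8-N5 and N5-N3 stay in place as links and change in bond order alone.

Those five bonds are the ones to follow. Bond orders are Wiberg bond orders in the IAO basis and charges are IAO charges. What follows is electronic energy at B3LYP-D3(BJ)/def2-SVP in the gas phase wherever nothing else is named, with each barrier counted from the minimum at the reactant end of the path.

Watch N7 and N3, the two ends of the new bond: at 3% of the stretch of the path in which the bonds change the electronic energy at B3LYP-D3(BJ)/def2-SVP in the gas phase is 11.1 kcal/mol above the minimum at the reactant end of the path, with N7-N3 at 2.49 Å (bond order 0.12).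

How high is the climb? The calculation gives a barrier of 14.1 kcal/mol in electronic energy above the minimum at the reactant end of the path at B3LYP-D3(BJ)/def2-SVP in the gas phase. Beside it stands a barrier of 14.8 kcal/mol in electronic energy above the minimum at the reactant end of the path at ωB97M-V/def2-TZVP//B3LYP-D3(BJ)/def2-SVP in the gas phase.

Where does the transition state lie? The transition state comes at 33% of the stretch of the path in which the bonds change, and judged by how far the bond changes have come, the transition state is early.

At what place on the path is the new bond N7-N3 midway in its change? N7-N3 reaches half of its change at 59% of the stretch of the path in which the bonds change.

In how many stages do the bonds change? Along the path the bonds change in one stage.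

Look once more at N7 and N3: at 99% of the stretch of the path in which the bonds change the electronic energy at B3LYP-D3(BJ)/def2-SVP in the gas phase is 6.2 kcal/mol below the minimum at the reactant end of the path, with N7-N3 at 1.43 Å (bond order 1.12).

At 99% of that stretch the path is not yet at its end: the energy there lies 5.6 kcal/mol above the minimum at the product end of the path. The calculation finds a reaction energy of -11.8 kcal/mol in electronic energy between the minima at the two ends of the path at B3LYP-D3(BJ)/def2-SVP in the gas phase.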